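Bonds to make, read off `O=[C:3]=[C:8](F)F.Cl[C:5]#[CH:4]>>O=[C:3]1[C:8](F)(F)[CH:4]=[C:5]1Cl`: C8-C4 and C3-C5. The step drawn here, read from left to right, is a [2+2] cycloaddition of a ketene with an alkyne to a cyclobutenone. Left side, two molecules. The ketene `O=[C:3]=[C:8](F)F` is a chain of oxygen, C3 and C8, with C3 doubly bonded to both neighbours and two fluorines on C8. The alkyne `[CH:4]#[C:5]Cl` has the triple bond C5-C4, with chlorine on C5 and hydrogen on C4. Right side, one molecule: the cyclobutenone `O=[C:3]1[C:5](Cl)=[CH:4][C:8]1(F)F`, with a four-membered carbon ring. The new bonds pair C8, the carbon with the fluorines, with C4, the carbon with the hydrogen, and C3 with C5, the carbon with the chlorine. In the ring C3 is the carbonyl carbon, flanked by C8 and C5. No bond is lost outright. C8-C3 drops to a single bond. C5-C4 is drawn triple on the left and double on the right. Only the level of the energy changes: the geometries are those of B3LYP-D3(BJ)/def2-SVP; reaction energies are differences between the separate, relaxed molecules of the two sides; the comparison is of electronic energies in the gas phase. This step's reaction energy is -77.6 kcal/mol at B3LYP-D3(BJ)/def2-SVP and -77.8 kcal/mol at ωB97M-V/def2-TZVP, a shift of -0.2 kcal/mol. Among the 76 steps counted for this class, the shift has a median of +2.2 kcal/mol, eight of ten from +0.3 kcal/mol to +3.5 kcal/mol; among those counted, this step lies under that span. As to a further step of the class, its reaction energy at B3LYP-D3(BJ)/def2-SVP plus 2.2 kcal/mol stands for the one at ωB97M-V/def2-TZVP, usually to within 1.9 kcal/mol, as far as that span reaches from the median; that margin is on the change of level alone. For this step the rule yields -77.6 kcal/mol plus 2.2 kcal/mol, that is -75.4 kcal/mol; at ωB97M-V/def2-TZVP the calculation gives -77.8 kcal/mol, a gap of 2.4 kcal/mol, outside the margin.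

How often such an estimate holds was counted on some computed cases of the class; for further cases it may hold less often.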